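What do the drawn structures say before any energy is asked for? In `O[CH:1](O)[CH3:2]`, C1 carries two hydroxyl groups and the hydrogen H1, and its neighbour C2 is a methyl carbon that holds H2. In `C[C:7](C)=[CH2:8]`, C7 bears two methyl groups and is doubly bonded to the methylene end C8. The products are `O[C:1](O)=[CH2:2]` and `C[CH:7](C)[CH3:8]`. Two hydrogens therefore change owner. C1-H1 breaks and C2-H2 breaks. H1-C7 forms and H2-C8 forms. C1-C2 rises to a double bond, and C7-C8 drops to a single bond. The reacting atoms C1, H1, C7, C8, H2 and C2 form a ring of six atoms at the saddle point.

The saddle point and the minima on both sides were optimised at B3LYP-D3(BJ)/def2-SVP in the gas phase. Each further level is a single point on those geometries. A sceptic then has to ask three things. How high is the barrier at the level that found the geometries? What does each other level do to that number? And what does each do to the energy of the reaction?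

Before any answer the convention has to be fixed: unless something else is named, an energy here is an electronic energy at B3LYP-D3(BJ)/def2-SVP in the gas phase, and a barrier is counted from the separated molecules.

The shifts come next, taken level by level. What happens when only the dispersion term is left off? The single points show that going from B3LYP-D3(BJ)/def2-SVP to B3LYP/def2-SVP//B3LYP-D3(BJ)/def2-SVP, in electronic energy in the gas phase, raises the barrier, counted from the separated molecules, by 6.0 kcal/mol. What of the next level, with its other basis set? Here going from B3LYP-D3(BJ)/def2-SVP to M06-2X/def2-TZVP//B3LYP-D3(BJ)/def2-SVP, in electronic energy in the gas phase, raises the barrier, counted from the separated molecules, by 9.9 kcal/mol. And for the remaining one, going from B3LYP-D3(BJ)/def2-SVP to ωB97M-V/def2-TZVP//B3LYP-D3(BJ)/def2-SVP, in electronic energy in the gas phase, raises the barrier, counted from the separated molecules, by 9.8 kcal/mol.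

Now the barriers themselves, in the same order of levels. According to the calculation, the barrier in electronic energy above the separated molecules in the gas phase, always with the saddle point and the minima on both sides as optimised at B3LYP-D3(BJ)/def2-SVP, comes to 48.3 kcal/mol at B3LYP-D3(BJ)/def2-SVP, 54.2 kcal/mol at B3LYP/def2-SVP, 58.2 kcal/mol at M06-2X/def2-TZVP and 58.1 kcal/mol at ωB97M-V/def2-TZVP.

The reaction energies remain. How do the two sides of the equation stand against each other? The geometry's own level yields a -2.4 kcal/mol reaction energy in electronic energy between the separate, relaxed molecules of the two sides at B3LYP-D3(BJ)/def2-SVP in the gas phase. The second single point returns a -2.2 kcal/mol reaction energy in electronic energy between the separate, relaxed molecules of the two sides at B3LYP/def2-SVP//B3LYP-D3(BJ)/def2-SVP in the gas phase. The third level delivers a -0.8 kcal/mol reaction energy in electronic energy between the separate, relaxed molecules of the two sides at M06-2X/def2-TZVP//B3LYP-D3(BJ)/def2-SVP in the gas phase. The fourth ends the series with a -1.1 kcal/mol reaction energy in electronic energy between the separate, relaxed molecules of the two sides at ωB97M-V/def2-TZVP//B3LYP-D3(BJ)/def2-SVP in the gas phase.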